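The forecaster thought at once of a shift around six atoms on seeing `C/[CH:3]=[CH:9]\[CH2:1][O:7][CH:2]=[CH2:6]` drawn next to `C[C@@H:3]([CH2:6][CH:2]=[O:7])[CH:9]=[CH2:1]`. Reading the two drawings myself: the ring of reacting atoms runs C6, C2, O7, C1, C9, C3, and the methyl group hangs on C3. C6-C3 forms. O7-C1 breaks. C2-O7 rises to a double bond and so does C1-C9. C6-C2 drops to a single bond and so does C9-C3. The arrangement asked about is the boat.

Now the reasoning behind the guesses, kept short. The forecaster reasoned that trading a carbon-carbon double bond for a carbon-oxygen double bond should release a good deal of energy. It thought that this would pull the saddle point toward the reactant side, but it reasoned that the two bond changes would be roughly balanced, so it guessed a central transition state. The forecaster expected the new carbon-carbon bond to trail the breaking carbon-oxygen bond, so the forming contact should still be long. The breaking bond was expected to be stretched past a normal single bond while still holding on. For the barrier, the forecaster assumed a baseline from the unsubstituted chair and reasoned that the boat should cost something on top. It thought that the cis methyl group would take back part of that extra cost.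

On to the calculation, geometry to begin with. The saddle point has C6-C3 at 2.48 Å and O7-C1 at 2.02 Å at the transition state, with a single imaginary frequency of 406i cm-1. For reference, the path starts with an O7-C1 distance of 1.42 Å at the reactant end of the path and finishes with a C6-C3 distance of 1.53 Å at the product end of the path. Within the imaginary mode, O7-C1 makes up 53% of the stretching of the two forming and breaking bonds in the imaginary mode.

A note on definitions so I do not trip over them when I reread this: by bond order is meant the Wiberg bond order in the IAO basis, by charge the IAO charge, at B3LYP-D3(BJ)/def2-SVP. The calculation gives a bond order of 0.27 for C6-C3 at the transition state and a bond order of 0.36 for O7-C1. Put as progress, C6-C3 has covered 27% of the way to its product bond order, while O7-C1 has covered 62% of the way to its product bond order. As an average, the two forming and breaking bonds have made 45% of their change in bond order on average. On the sequence, along the path O7-C1 changes before C6-C3, and the path has a single stage. The four bonds that only change order sit close to each other: the calculation gives a bond order of 1.43 for C2-O7 at the transition state, a bond order of 1.44 for C1-C9 and a bond order of 1.52 for C6-C2, and then a bond order of 1.50 for C9-C3. Charges on the oxygen: the calculation gives -0.33 e on O7 at the reactant end of the path and -0.43 e on O7 at the transition state.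

Energies next, with the convention stated once: what follows is electronic energy at ωB97X-D/def2-TZVP on geometries from B3LYP-D3(BJ)/def2-SVP in the gas phase wherever nothing else is named, with each barrier counted from the reactant at its lowest located minimum. The calculation gives a barrier of 38.9 kcal/mol in electronic energy above the reactant at its lowest located minimum at ωB97X-D/def2-TZVP//B3LYP-D3(BJ)/def2-SVP in the gas phase. The overall change comes out as a reaction energy of -16.8 kcal/mol in electronic energy between the separate, relaxed molecules of the two sides at ωB97X-D/def2-TZVP//B3LYP-D3(BJ)/def2-SVP in the gas phase. How much hangs on the functional? The same saddle point gives a barrier in electronic energy above the reactant at its lowest located minimum in the gas phase of 32.6 kcal/mol at B3LYP-D3(BJ)/def2-SVP, 41.9 kcal/mol at M06-2X/def2-SVP, 36.4 kcal/mol at PBE0-D3(BJ)/def2-SVP, 35.1 kcal/mol at PBE0-D3(BJ)/def2-TZVP and 38.9 kcal/mol at ωB97X-D/def2-TZVP. For the medium, going from the gas phase to a conductor-like polarizable continuum model of acetonitrile at B3LYP-D3(BJ)/def2-SVP, in electronic energy, lowers the barrier by 1.6 kcal/mol.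

Verdicts, item by item. On where the saddle point sits: the blind forecast that the transition state would be central holds: the saddle point is central. On the forming bond: the blind forecast of 2.30 Å for C6-C3 at the transition state came out 0.18 Å too short. On the breaking bond: the forecast of 1.95 Å for O7-C1 came out 0.07 Å too short, which counts as a hit. On the height of the climb: the blind forecast of 34.0 kcal/mol for the barrier in electronic energy above the reactant at its lowest located minimum at ωB97X-D/def2-TZVP//B3LYP-D3(BJ)/def2-SVP in the gas phase came out 4.9 kcal/mol too low.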